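Faced with `C(CO[C@@]([C@@H](N)[C@H](O)[C@@H](C(=O)O)O)([NH+:1]1CCCC1)[O-:5])(F)(F)F.[c:9]1([nH:7]cccc1)=[O:8]>>O[C@@H]([C@H]([C@@H]([C@@]([N:1]1CCCC1)(OCC(F)(F)F)[OH:5])N)O)C(=O)O.c1c[n:7][c:9](cc1)[OH:8]`, the forecaster thought of the pyridone as a bifunctional shuttle acting on both protons. As drawn, the step is a proton relay by way of 2-pyridone which converts a zwitterionic tetrahedral adduct into the neutral form. In the substrate, O5 carries a formal negative charge and N1 a formal positive charge, and both are bonded to the same carbon. O5-H7 and H1-O8 are new bonds; N1-H1 and N7-H7 break; O8-C9 turns into a single bond.

The forecaster reasoned that this separation of charge should be very costly. It reasoned that neutralising the charges should release a great deal of energy, even after paying for the change of the pyridone to its product form. The forecaster inferred its estimate of the barrier from that release. The trifluoroethoxy group was expected to temper the basicity of O5 slightly and to make the ammonium more acidic. O5 should remain the stronger base when set against the nitrogen of the deprotonated pyridone. The forecaster pictured an uneven transfer. It reasoned that H7 should move first because the pull of the alkoxide should be strongest, and that H1 should then collapse onto O8. The highest point was thought to come with H7 past the centre of its transfer and H1 still approaching its acceptor. The ammonium proton was thought to be activated by negative charge developing on the pyridone oxygen. The forecaster expected N7-H7 to be stretched at that point, and it expected H1-O8 to be unfinished there.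

OrbMol v2 (a neural network potential) yielded the geometries and energies. Barriers start from the minimum at the start of the path, as gas-phase electronic energy, unless noted; at the reactant end the molecules form one complex. The calculation places the step at a reaction energy of -1.5 kcal/mol between the minima at either end, with the products together as one complex. At this level and between these minima, the step releases less energy than the forecaster expected. The same step has a barrier that comes to 3.8 kcal/mol. The blind guess of 3.0 kcal/mol for the barrier proved 0.8 kcal/mol too low. One starting conformer stands behind the barrier.

Now the geometry. The optimised structures give N1-H1 at 1.04 Å at the path's reactant end and N7-H7 at 1.05 Å at the start of the path. The product side has an O5-H7 separation of 0.99 Å at the end of the path and H1-O8 at 1.01 Å in the path's last minimum. Between these two pictures lies the saddle point, with N1-H1 of length 1.08 Å in the transition state and O5-H7 at 1.15 Å at the saddle.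

GFN2-xTB yielded the Wiberg bond orders. On the substrate side stand a bond order of 0.50 for O5-H7 at the saddle and a bond order of 0.73 for N1-H1. On the pyridone side stand a bond order of 0.17 for H1-O8 and a bond order of 0.37 for N7-H7. The carbon-oxygen bond of the pyridone shows a bond order of 1.39 for O8-C9.

Turning to the nitrogen of the pyridone, the computed geometry has an N7-H7 separation of 1.34 Å in the transition structure. The forecast of 1.35 Å for N7-H7 ended up 0.01 Å too long. The pyridone oxygen, for its part, appears with an H1-O8 length of 1.54 Å at the saddle point. The forecast of 1.40 Å for H1-O8 was 0.14 Å too short. The potential mimics ωB97M-V with def2-TZVPD. A shift fitted to DFT on related steps lowered the energy of the saddle point by three tenths of a kcal/mol.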